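Notes to self, for later. The structures as drawn: `CO/N=C1\CC(C)(C)N([C:1](=[O:2])[O:3][C:4](C)(C)[CH3:6])c2cc(F)c(-c3cccc4cc[nH]c34)c(F)c21>>CO/N=C1\CC(C)(C)N([C:1]([OH:2])=[O:3])c2cc(F)c(-c3cccc4cc[nH]c34)c(F)c21.C[C:4](C)=[CH2:6]`. C1 is a carbonyl carbon bearing O2, O3 and a nitrogen. That nitrogen is also bonded to a difluorinated aryl ring. O3 carries C4, the central carbon of a tert-butyl group, and C6 is one of the methyl carbons on C4, with H6 among its hydrogens.

The reaction is a loss of isobutene from a tert-butyl carbamate.

One bond forms and two break: O2-H6 forms, while O3-C4 and C6-H6 break. In the products, C1-O2 has dropped to a single bond, C1-O3 has risen to a double bond, and C4-C6 is the double bond of isobutene.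

The forecaster reasoned that the tertiary centre at C4 would stabilise the charge of a polar transition state. The nitrogen lone pair should make O2 a better base than a plain ester oxygen. The forecaster argued that the electron-poor aryl ring would reduce that donation and would make the carbamate a better leaving group. The forecaster judged that these effects would nearly cancel. The forecaster reasoned that the gas phase would offer no stabilisation of the separated charge.

For the hydrogen, the forecaster pictured H6 in flight between C6 and O2. The carbocation-like framework should acidify the methyl hydrogen, and O2 should be a strong acceptor, so C6-H6 should be clearly stretched. O2-H6 should be similar but slightly longer.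

Now the geometry. The reactant has O3-C4 measuring 1.47 Å at the reactant end of the path and C6-H6 measuring 1.09 Å at the path's reactant end. The saddle point has O2-H6 at 1.42 Å and O3-C4 at 2.23 Å and C6-H6 at 1.25 Å. The product has O2-H6 of length 0.98 Å at the product end.

The blind guess of 1.32 Å for O2-H6 in the transition structure came out 0.10 Å too short.

For the bond that H6 leaves, the guess of 1.30 Å for C6-H6 came out 0.05 Å too long.

How far have the bonds changed? Wiberg bond orders were computed with GFN2-xTB. The bonds that form or break carry an O2-H6 bond order of 0.27 at the saddle point, an O3-C4 bond order of 0.17 and a C6-H6 bond order of 0.55. The neighbouring bonds come with a C1-O2 bond order of 1.38, a C1-O3 bond order of 1.49 and a C4-C6 bond order of 1.37.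

How high is the step? Gas-phase electronic energy is meant, counted from the minimum at the start of the path.

The origin of energies and coordinates is OrbMol v2 (a neural network potential). The potential imitates ωB97M-V in def2-TZVPD. The electronic energies were corrected by a small network taught on like steps at the potential's target DFT level.

The calculation shows a barrier that comes to 41.2 kcal/mol. One starting conformer underlies the barrier.

The blind forecast of 37.0 kcal/mol for the barrier was 4.2 kcal/mol too low.

The step closes with an energy of reaction of 12.3 kcal/mol, between the two end minima, with the products still together as one complex. Electronic energies hold no zero-point energy, while a hydrogen moves in this step.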